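I start with the drawing: `CC[C:7]([CH:8]=[CH2:2])=[CH2:4].c1coc(C[CH:5]=[O:3])c1>>CC[C:7]1=[CH:8][CH2:2][C@@H:5](Cc2ccco2)[O:3][CH2:4]1`. C7 carries the ethyl group, is double-bonded to C4 and is single-bonded to C8. C4 is a methylene end with that ethyl-bearing carbon as its neighbour. C2 is the other methylene end, double-bonded to C8, and C8 bears one hydrogen. On the other molecule, C5 is the aldehyde carbon. It is double-bonded to O3, bears one hydrogen and carries a methylene link to a furan ring. The furan ring is drawn alike on both sides. The ethyl group is too, and it stays on C7.

Now I read off the changes. Two bonds form: C2-C5 and C4-O3. C2-C8 drops to a single bond. C7-C4 drops to a single bond. C5-O3 drops to a single bond. C8-C7 rises to a double bond. So a ring closes through C7, C8, C2, C5, O3 and C4, and the one double bond left in it lies between C7 and C8.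

The step drawn here, read from left to right, is a hetero-Diels-Alder reaction of a diene with a heterodienophile.

I settle the structures next. The saddle point and the minima on both sides were optimised at B3LYP-D3(BJ)/def2-SVP. The transition state is exo, and at the saddle point the reacting atoms form a ring of six atoms. Each other level here is a single point on those geometries. Two questions are open for me. How far does the barrier differ from level to level? What reaction energy does each level give?

I need my convention in place now. Here the level is B3LYP-D3(BJ)/def2-SVP in the gas phase, energies are told in electronic energy and a barrier is measured from the separated molecules, save where something else is named.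

I take the shifts one at a time. I begin with the level nearest in name to the geometry's own: with B3LYP-D3(BJ)/def2-SVP as the reference, B3LYP/6-31G(d)//B3LYP-D3(BJ)/def2-SVP gives a barrier, counted from the separated molecules, that is 6.9 kcal/mol higher, in electronic energy in the gas phase. Next I change the functional and stay on the basis set of the geometry's own level: with B3LYP-D3(BJ)/def2-SVP as the reference, PBE0-D3(BJ)/def2-SVP//B3LYP-D3(BJ)/def2-SVP gives a barrier, counted from the separated molecules, that is 1.5 kcal/mol lower, in electronic energy in the gas phase. Then comes a third functional on that basis set: with B3LYP-D3(BJ)/def2-SVP as the reference, ωB97X-D/def2-SVP//B3LYP-D3(BJ)/def2-SVP gives a barrier, counted from the separated molecules, that is 3.8 kcal/mol higher, in electronic energy in the gas phase. I keep that functional and change the basis set: with B3LYP-D3(BJ)/def2-SVP as the reference, ωB97X-D/def2-TZVP//B3LYP-D3(BJ)/def2-SVP gives a barrier, counted from the separated molecules, that is 6.8 kcal/mol higher, in electronic energy in the gas phase.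

With the shifts written down, I turn to the barriers themselves, in the same order. Level after level on the same structures (the saddle point and the minima on both sides, from B3LYP-D3(BJ)/def2-SVP), the barrier in electronic energy above the separated molecules in the gas phase reads 20.0 kcal/mol at B3LYP-D3(BJ)/def2-SVP, 26.9 kcal/mol at B3LYP/6-31G(d), 18.5 kcal/mol at PBE0-D3(BJ)/def2-SVP, 23.8 kcal/mol at ωB97X-D/def2-SVP and 26.8 kcal/mol at ωB97X-D/def2-TZVP.

Now the reaction energies, and I keep the same order of levels. I begin with a reaction energy that comes to -28.7 kcal/mol in electronic energy between the separate, relaxed molecules of the two sides at B3LYP-D3(BJ)/def2-SVP in the gas phase. Next comes a reaction energy that comes to -23.4 kcal/mol in electronic energy between the separate, relaxed molecules of the two sides at B3LYP/6-31G(d)//B3LYP-D3(BJ)/def2-SVP in the gas phase. The third line of my list is a reaction energy that comes to -37.3 kcal/mol in electronic energy between the separate, relaxed molecules of the two sides at PBE0-D3(BJ)/def2-SVP//B3LYP-D3(BJ)/def2-SVP in the gas phase. Then I write down a reaction energy that comes to -34.4 kcal/mol in electronic energy between the separate, relaxed molecules of the two sides at ωB97X-D/def2-SVP//B3LYP-D3(BJ)/def2-SVP in the gas phase. I close the list with a reaction energy that comes to -28.7 kcal/mol in electronic energy between the separate, relaxed molecules of the two sides at ωB97X-D/def2-TZVP//B3LYP-D3(BJ)/def2-SVP in the gas phase.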